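Which bonds have to change in `O=[C:7]=[CH:5]Cl.C1C[CH:8]=[CH:1]1>>O=[C:7]1[C@@H:5](Cl)[C@@H:8]2CC[C@H:1]12`, and how high is the barrier for that change?

Good place to begin, so let us take the bonds by their labels. C5-C8 forms and C7-C1 forms: those are the two new bonds. C5-C7 drops to a single bond, and C1-C8 drops to a single bond. Nothing breaks outright, so every atom of the two partners ends up in the one product.

Now read each partner slowly. The left-hand molecule is chloroketene. Its C7 holds the oxygen by one double bond and C5 by a second double bond, which leaves C7 with two neighbours and no hydrogen. C5 carries the chlorine and one hydrogen. The right-hand molecule is cyclobutene, a four-membered ring in which C1 and C8 are the double-bonded pair. Each of them carries one hydrogen, and the other two ring atoms are methylene groups.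

Next, walk through the new connections atom by atom. C7 takes C1 as a third neighbour and keeps its oxygen, so the carbonyl group stays in the product. C5 takes C8 as a fourth neighbour and keeps its chlorine and its hydrogen. C1 and C8 each end up with four neighbours as well. Go round the new connections: C7, C5, C8, C1 and back to C7 make a new four-membered ring, a cyclobutanone. The old ring stays too, and the two rings share C1-C8. The product is therefore a fused pair of four-membered rings, with the ketone at C7 right beside the chlorine-bearing C5. The drawn product also fixes the configuration at C5, C8 and C1, three stereocentres that neither partner has.

That settles the structures, so we can turn to the energy of the step.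

No structure was relaxed in a solvent: each number there rests on single points at the gas-phase geometries and is set against the gas phase; energies are electronic, at B3LYP-D3(BJ)/def2-SVP, the barrier counted from the complex of the two partners; 0.5 kcal/mol or less counts as about the same.

For this step the calculation finds a barrier of 17.4 kcal/mol in the gas phase.

For acetonitrile, the conductor-like model lowers the barrier by 5.4 kcal/mol; SMD lowers it by 5.5 kcal/mol.

For toluene, the conductor-like model lowers the barrier by 2.7 kcal/mol; SMD lowers it by 2.7 kcal/mol.

Acetonitrile leaves the barrier 2.7 kcal/mol below where toluene leaves it, both in the conductor-like model.

The charges are IAO charges.

The labelled atoms are C5 and C7 of chloroketene and C1 and C8 of cyclobutene as drawn: at them C5-C8 forms, C7-C1 forms, C5-C7 drops to a single bond and C1-C8 drops to a single bond.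

At the transition state the labelled atoms bear 0.28 e less charge, signs aside, than at the reactant end of the path.

Of every 100 steps computed alike whose labelled atoms bear over 0.10 e less charge, signs aside, at the transition state, acetonitrile in the conductor-like model lowers the barrier in 31, leaves it about the same in 35 and raises it in 34: this step is one of the 31 with the lower barrier; in SMD acetonitrile lowers this step's barrier.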